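What the forecaster could see was the reaction as drawn, with the reacting atoms labelled: `C[c:5]1[n:6][n:3](-c2ccc([N+](=O)[O-])cc2)[c:8](=O)[o:4]1>>C[C:5]#[N+:6][N-:3]c1ccc([N+](=O)[O-])cc1.O=[C:8]=[O:4]`. It could also see which bonds change, and it knew the level and the medium. What it could not see was any number of the calculation: no energy, no distance and no bond order.

The step drawn here, read from left to right, is a loss of carbon dioxide from a 1,3,4-oxadiazol-2(3H)-one to a nitrile imine.

What do the structures show? The reactant is a five-membered ring of O4, C5, N6, N3 and C8. C5 carries the methyl group. N3 carries a benzene ring with a nitro group in the para position. C8 sits between N3 and O4 and carries the carbonyl oxygen. Two bonds break, C5-O4 and N3-C8. C8 departs with O4 and the carbonyl oxygen as carbon dioxide, and C8-O4 rises to a double bond. The chain of C5, N6 and N3 stays behind with the methyl group and the aryl ring. The product is drawn with a triple bond between C5 and N6, a positive charge on N6 and a negative charge on N3.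

Which bond should give way more readily? The forecaster reasoned that N3-C8 would behave like an amide bond and C5-O4 like an ester bond. It reasoned that the amide-like bond should cost more to break. The forecaster expected C5-O4 to be long at the transition state and N3-C8 to be only moderately stretched.

What should the saddle point look like? The forecaster judged the nitrile imine to be a high-energy dipole. It concluded that the step should be clearly endothermic and that the saddle point should resemble the products. The forecaster expected a late transition state.

What should the climb cost? The forecaster thought that the methyl group on C5 and the aryl group on N3 should both help. It reasoned that neither should remove the cost of opening two ring bonds while a dipole forms. The forecaster assumed that losing carbon dioxide from such a ring would need vigorous heating, and it judged that the barrier should reflect this.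

How high is the climb in the calculation? The level is ωB97M-V/def2-TZVP//B3LYP-D3(BJ)/def2-SVP in the gas phase and the energies are given in electronic energy, unless something else is named; a barrier is counted from the minimum at the reactant end of the path. Between the two ends of the path the calculation places a reaction energy of 41.2 kcal/mol in electronic energy between the minima at the two ends of the path at ωB97M-V/def2-TZVP//B3LYP-D3(BJ)/def2-SVP in the gas phase. For the saddle point itself, with the saddle point and the minima on both sides kept as optimised at B3LYP-D3(BJ)/def2-SVP, the barrier in electronic energy above the minimum at the reactant end of the path in the gas phase comes to 52.9 kcal/mol at B3LYP-D3(BJ)/def2-SVP, 50.3 kcal/mol at B3LYP-D3(BJ)/def2-TZVP, 59.0 kcal/mol at PBE0-D3(BJ)/def2-SVP, 57.9 kcal/mol at PBE0-D3(BJ)/def2-TZVP and 58.7 kcal/mol at ωB97M-V/def2-TZVP. The blind forecast of 38.0 kcal/mol for the barrier in electronic energy above the minimum at the reactant end of the path at ωB97M-V/def2-TZVP//B3LYP-D3(BJ)/def2-SVP in the gas phase was 20.7 kcal/mol too low.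

How long are the breaking bonds? The intact ring has a C5-O4 distance of 1.36 Å at the reactant end of the path and an N3-C8 distance of 1.39 Å. The optimised saddle point has a C5-O4 distance of 2.25 Å at the transition state. The forecast of 2.05 Å for C5-O4 was 0.20 Å too short. The same structure has an N3-C8 distance of 1.80 Å. The forecast of 1.70 Å for N3-C8 was 0.10 Å too short, which counts as a hit.

What remains is the look of the transition state. The charges are IAO charges and the bond orders are of Wiberg's kind, in the IAO basis, at B3LYP-D3(BJ)/def2-SVP. The bond order of N3-C8 at the transition state, 0.50, is larger than that of C5-O4, 0.17. Beside these two stand C5-N6 with a bond order of 2.23 at the transition state and C8-O4 with a bond order of 1.61. C5-O4 has covered 84% of the way to its product bond order, and N3-C8 has covered 56% of the way to its product bond order. The two breaking bonds have made 70% of their change in bond order on average. Along the path the bonds change in one stage. The blind forecast that the transition state would be late holds: this is a late transition state.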